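`C/[C:1](=[N:2]\c1ccccc1F)[O:9][c:4]1ccccc1`

A: C4-N2 has to be made and C4-O9 has to be broken, and the step as drawn is `C/[C:1](=[N:2]\c1ccccc1F)[O:9][c:4]1ccccc1>>C[C:1]([N:2](c1ccccc1F)[c:4]1ccccc1)=[O:9]`.

B: Take me through the left side. What is bonded to what?

A: C4 is a ring carbon of an unsubstituted phenyl group, and it is bonded to O9. O9 is bonded to C1. C1 carries a methyl group and a double bond to N2, and N2 carries the second ring, a benzene ring with a fluorine atom next to the point of attachment.

B: And the right side?

A: C4 is now bonded to N2, so the phenyl group has moved from oxygen to nitrogen. N2 carries both rings and C1. O9 stands on C1 alone, as the oxygen of an amide carbonyl group. The methyl group stays on C1, the fluorine stays on its ring, and both rings keep their six atoms.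

B: Does anything else have to change in the drawing?

A: O9-C1 rises to a double bond and C1-N2 drops to a single bond.

A: As drawn, from left to right, this step is a Chapman rearrangement.

B: What stays open from the drawing alone?

A: Three things. Where does the transition state lie? How high is it? What do C4-N2 and C4-O9 show along the path?

B: On which terms do we read the numbers?

A: The level is B3LYP-D3(BJ)/def2-SVP in the gas phase and the energies are given in electronic energy, unless something else is named; a barrier is counted from the minimum at the reactant end of the path. The bond orders are of Wiberg's kind, in the IAO basis and the charges are IAO charges. The path has a single stage.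

B: Then where does the transition state lie?

A: The transition state comes at 45% of the stretch of the path in which the bonds change.

B: What stands at C4 there, between N2 and O9?

A: At 45% of the stretch of the path in which the bonds change the electronic energy at B3LYP-D3(BJ)/def2-SVP in the gas phase is 42.1 kcal/mol above the minimum at the reactant end of the path, with C4-N2 at 1.86 Å (bond order 0.48), C4-O9 at 1.77 Å (0.52).

B: How high is that saddle point?

A: The calculation gives a barrier of 42.1 kcal/mol in electronic energy above the minimum at the reactant end of the path at B3LYP-D3(BJ)/def2-SVP in the gas phase. Right beside it stands a barrier of 43.5 kcal/mol in electronic energy above the minimum at the reactant end of the path at ωB97M-V/def2-TZVP//B3LYP-D3(BJ)/def2-SVP in the gas phase.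

B: How far have the bond changes come at the transition state?

A: Judged by how far the bond changes have come, the transition state is central.

B: Then C4-N2 and C4-O9 once more, on the other side of the saddle point. What do they show?

A: At 97% of the stretch of the path in which the bonds change the electronic energy at B3LYP-D3(BJ)/def2-SVP in the gas phase is 5.2 kcal/mol above the minimum at the reactant end of the path, with C4-N2 at 1.51 Å (bond order 0.93), C4-O9 at 2.28 Å (0.03). At 97% of that stretch the path is not yet at its end: the energy there lies 20.3 kcal/mol above the minimum at the product end of the path. The step has a -15.1 kcal/mol reaction energy in electronic energy between the minima at the two ends of the path at B3LYP-D3(BJ)/def2-SVP in the gas phase.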